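A: Of the two carbon bridges in `N#Cc1cccc([C@@]23C=C[C@@H](O2)C(C(F)(F)F)=C3C(F)(F)F)c1`, which one leaves with the lower barrier?

B: Walk me through the atoms of `N#Cc1cccc([C@:6]23O[C@H:1]([CH:4]=[CH:3]2)[C:5](C(F)(F)F)=[C:9]3C(F)(F)F)c1` before any energy.

A: An oxygen bridge links the two bridgeheads, C6 and C1. C6 carries the cyanophenyl ring and C1 carries a hydrogen. One carbon bridge is made of C3 and C4, with a hydrogen on each atom. The other is made of C5 and C9, with a trifluoromethyl group on each atom. C3 is bonded to C6 and C4 to C1; in the same way, C9 is bonded to C6 and C5 to C1.

B: What does each way out cut?

A: One path runs `N#Cc1cccc([C@:6]23O[C@H:1]([CH:4]=[CH:3]2)[C:5](C(F)(F)F)=[C:9]3C(F)(F)F)c1>>N#Cc1cccc(-[c:6]2o[cH:1][c:5](C(F)(F)F)[c:9]2C(F)(F)F)c1.[CH:3]#[CH:4]`. There C6-C3 and C1-C4 break, acetylene leaves, and a furan remains with both trifluoromethyl groups on it. C6-C9 and C5-C1 gain double-bond character, C3-C4 rises to a triple bond, and C9-C5 drops to a single bond.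

B: And the other way out?

A: The other path runs `N#Cc1cccc([C@:6]23O[C@H:1]([CH:4]=[CH:3]2)[C:5](C(F)(F)F)=[C:9]3C(F)(F)F)c1>>N#Cc1cccc(-[c:6]2o[cH:1][cH:4][cH:3]2)c1.FC(F)(F)[C:5]#[C:9]C(F)(F)F`. Here C6-C9 and C1-C5 break, the alkyne with the two trifluoromethyl groups leaves, and the furan that remains carries the cyanophenyl ring and three hydrogens. C6-C3 and C4-C1 gain double-bond character, C9-C5 rises to a triple bond, and C3-C4 drops to a single bond.

B: Each pair holds one bond at C6 and one at C1, and those two atoms carry different groups. Do the bonds of a pair stretch alike on the way to the transition state? Take the acetylene path.

A: Its optimised transition state has C6-C3 at 2.19 Å and C1-C4 at 2.06 Å at the transition state of the loss of less substituted bridge path.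

B: And how far has each bond come in bond order?

A: By bond order is meant the Wiberg bond order in the IAO basis, at B3LYP-D3(BJ)/def2-SVP. C6-C3 stands at 62% of its change in bond order at the transition state of the loss of less substituted bridge path, and C1-C4 stands at 55% of its change in bond order.

B: Now the alkyne path, with the same two questions.

A: The optimised structure there has C6-C9 at 2.33 Å and C1-C5 at 2.02 Å at the transition state of the loss of more substituted bridge path. C6-C9 stands at 70% of its change in bond order, and C1-C5 stands at 54% of its change in bond order.

B: That leaves the heights. How high does each transition state stand?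

A: Barriers are counted from the reactant at its lowest located minimum; unless something else is named they are given in electronic energy, in the gas phase, at ωB97M-V/def2-TZVP//B3LYP-D3(BJ)/def2-SVP. With that convention, from the loss of more substituted bridge path to the loss of less substituted bridge path the barrier in electronic energy above the reactant at its lowest located minimum at ωB97M-V/def2-TZVP//B3LYP-D3(BJ)/def2-SVP in the gas phase goes up by 4.2 kcal/mol, from 35.8 kcal/mol to 40.0 kcal/mol.

B: Which path does the calculation put ahead?

A: The loss of more substituted bridge path is favoured over the loss of less substituted bridge path, of the paths computed.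

B: What sets the two transition states apart? Begin with their position along the path.

A: The transition state of the loss of more substituted bridge path is late, and the transition state of the loss of less substituted bridge path is central.

B: And the two breaking bonds inside each structure?

A: C1-C5 at the transition state of the loss of more substituted bridge path, 2.02 Å, is shorter than C6-C9, 2.33 Å. On the other path, C6-C3 at the transition state of the loss of less substituted bridge path, 2.19 Å, is longer than C1-C4, 2.06 Å.

B: What about the separated molecules on the product side of each path?

A: The reaction energy in electronic energy between the separate, relaxed molecules of the two sides at ωB97M-V/def2-TZVP//B3LYP-D3(BJ)/def2-SVP in the gas phase on the loss of less substituted bridge path, 14.8 kcal/mol, is lower than that on the loss of more substituted bridge path, 23.2 kcal/mol.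

B: And the gap at the level of the geometries?

A: The barrier in electronic energy above the reactant at its lowest located minimum at B3LYP-D3(BJ)/def2-SVP in the gas phase on the loss of more substituted bridge path, 28.8 kcal/mol, is lower than that on the loss of less substituted bridge path, 34.3 kcal/mol.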